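What happens at the reacting atoms of `CCO[CH2:1][C:5][Cl:7]>>CCO/[CH:1]=[CH:5]\[Cl:7]`, and what barrier does this step have? The reactant `CCO[CH2:1][C:5][Cl:7]` has an ethoxy group on C1: the oxygen is bonded directly to C1, and the ethyl chain stands on that oxygen, one atom removed from C1. Besides the oxygen and its bond to C5, C1 bears two hydrogens, and one of them is H1. C5 is the next atom along the chain. It bears the chlorine Cl7 and is otherwise bonded to C1 alone, so it has two bonds as drawn and carries no hydrogen. The molecule has four carbons in all, two in the ethyl chain plus C1 and C5; it is neutral, has no formal charges and contains no ring. The step drawn here, read from left to right, is a 1,2-shift of hydrogen in a singlet carbene. The hydrogen that changes its place is H1, and it passes between the two neighbouring carbons. One bond forms and one breaks: H1-C1 breaks and H1-C5 forms in the same step. C1-C5 rises to a double bond. The ethoxy oxygen remains on C1, Cl7 remains on C5, and the second hydrogen of C1 remains where it was drawn. The ethyl chain takes part in none of the drawn changes. In the product `CCO/[CH:1]=[CH:5]\[Cl:7]`, the new features are the H1-C5 bond and the double bond between C1 and C5, which carries the ethoxy oxygen and Cl7 on the same side as drawn. Barriers from the reactant at its lowest located minimum, in electronic energy, in the gas phase, on geometries optimised at B3LYP-D3(BJ)/def2-SVP. At B3LYP/def2-SVP this step's barrier is 5.3 kcal/mol, at B3LYP-D3(BJ)/def2-SVP 5.0 kcal/mol: a move by -0.3 kcal/mol. Eight of ten of the 117 steps of its class computed alike show a move between 0.0 kcal/mol and +1.3 kcal/mol, with a median of +0.3 kcal/mol: this step lies under the lower end of that span. The class's median move, +0.3 kcal/mol, is small: what counts on a next step of this class computed alike is the allowance: the barrier at B3LYP/def2-SVP with the median added came within 1.0 kcal/mol of the barrier at B3LYP-D3(BJ)/def2-SVP in eight of ten or more of these steps. This step's own sum, 5.6 kcal/mol, misses its barrier at B3LYP-D3(BJ)/def2-SVP by 0.6 kcal/mol: within the allowance; that allowance is the span's longer side: a step can lie beyond the nearer end of the span and within the allowance; taken as it is, the barrier at B3LYP/def2-SVP misses that at B3LYP-D3(BJ)/def2-SVP by 0.3 kcal/mol; this step is one of the 117 steps counted.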